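Take a look at the reactant as drawn, `C[C:3](=[O:7])[N:1](C)[Si:6](C)(C)c1cccnc1`, and go round the reacting atoms one at a time. Si6 carries two methyl groups and a pyridine ring, and it is bonded to N1. What else does N1 carry? A methyl group, and a bond to C3. C3 in turn bears a methyl group and a double bond to O7. You can see that O7 is the atom in the amide group that has no bond to silicon yet.

Now follow the labels across the arrow: `C[C:3](=[O:7])[N:1](C)[Si:6](C)(C)c1cccnc1>>C/[C:3]([O:7][Si:6](C)(C)c1cccnc1)=[N:1]\C`. The step drawn here, read from left to right, is a 1,3-shift of a silyl group from nitrogen to oxygen. What has to change? Si6-O7 forms and Si6-N1 breaks. N1-C3 rises to a double bond, and C3-O7 drops to a single bond.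

The saddle point and the minima on both sides were optimised at B3LYP-D3(BJ)/def2-SVP. Every other level you meet here is a single point on those structures: the atoms stay where that optimisation placed them, and the energy is evaluated anew. That leaves you with two open questions. How high is the barrier for this step? And how far does that number differ from level to level?

Before any energy, you need the convention. The level is B3LYP-D3(BJ)/def2-SVP in the gas phase and the energies are given in electronic energy, unless something else is named; a barrier is counted from the reactant at its lowest located minimum.

Start with the same functional in another basis set. Going from B3LYP-D3(BJ)/def2-SVP to B3LYP-D3(BJ)/def2-TZVP//B3LYP-D3(BJ)/def2-SVP, in electronic energy in the gas phase, moves the barrier, counted from the reactant at its lowest located minimum, by 0.6 kcal/mol, which counts as about the same. What about the remaining level? Going from B3LYP-D3(BJ)/def2-SVP to M06-2X/6-31G(d)//B3LYP-D3(BJ)/def2-SVP, in electronic energy in the gas phase, lowers the barrier, counted from the reactant at its lowest located minimum, by 1.1 kcal/mol.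

Where, then, do the barriers themselves stand? With the saddle point and the minima on both sides kept as optimised at B3LYP-D3(BJ)/def2-SVP, the barrier in electronic energy above the reactant at its lowest located minimum in the gas phase comes to 16.9 kcal/mol at B3LYP-D3(BJ)/def2-SVP, 16.2 kcal/mol at B3LYP-D3(BJ)/def2-TZVP and 15.8 kcal/mol at M06-2X/6-31G(d).

Now turn to the two ends of the path, and take the levels in the same order. What separates the two sides? The calculation arrives at a reaction energy in electronic energy between the separate, relaxed molecules of the two sides at B3LYP-D3(BJ)/def2-SVP in the gas phase that comes to 4.2 kcal/mol. Next comes a reaction energy in electronic energy between the separate, relaxed molecules of the two sides at B3LYP-D3(BJ)/def2-TZVP//B3LYP-D3(BJ)/def2-SVP in the gas phase that comes to 2.4 kcal/mol. The remaining level brings a reaction energy in electronic energy between the separate, relaxed molecules of the two sides at M06-2X/6-31G(d)//B3LYP-D3(BJ)/def2-SVP in the gas phase that comes to 2.8 kcal/mol.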